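`C=[C:1]1[O:6][C:4](=O)[C@:8]1(C)C(=O)OCC`

Which bonds change when this lactone comes apart, and what does each reacting atom bear at the end?

The bonds to name lie among C1, O6, C4 and C8, and the reaction as drawn holds them all: `C=[C:1]1[O:6][C:4](=O)[C@:8]1(C)C(=O)OCC>>C=[C:1]=[O:6].CCOC(=O)[C:8](C)=[C:4]=O`.

As drawn, from left to right, this step is a [2+2] cycloreversion of a 4-alkylidene beta-lactone to two ketenes.

Start with the reactant, `C=[C:1]1[O:6][C:4](=O)[C@:8]1(C)C(=O)OCC`. It holds one four-membered ring. Going round that ring, C1 is joined to O6, O6 to C4, C4 to C8, and C8 to C1. Now take each ring atom in turn. C1 carries a double bond to a methylene end outside the ring. O6 carries nothing beyond its two ring bonds. C4 carries a carbonyl oxygen outside the ring, and with O6 beside it this carbon is the carbonyl carbon of the lactone. C8 is a stereocentre with four carbon neighbours: C1, C4, a methyl group and the carbonyl carbon of an ethyl ester group.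

Two bonds have to be broken: C8-C1 breaks and C4-O6 breaks. These two share no atom, and they lie on opposite edges of the ring. No bond has to be made between atoms that start apart. The two remaining ring bonds stay in place, and each of them changes in kind: C8-C4 rises to a double bond, and O6-C1 rises to a double bond. Cutting the ring along the two broken edges places C1 and O6 in one molecule and C8 and C4 in the other.

What is new stands in the two products. In `C=[C:1]=[O:6]`, C1 bears its methylene end and a double bond to O6. In `CCOC(=O)[C:8](C)=[C:4]=O`, C8 bears the methyl group, the ethyl ester group and a double bond to C4, and C4 bears that double bond and its carbonyl oxygen.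

Both barriers count from the reactant at its lowest located minimum, at B3LYP-D3(BJ)/def2-SVP, with geometries and harmonic frequencies of that level, as an ideal gas at 298.15 K and 1 atm; in this class one molecule passes through the saddle point.

From electronic to Gibbs free energy a barrier adds three changes: zero-point energy, thermal enthalpy, and entropy times minus the temperature.

47.2 kcal/mol in electronic energy, 43.7 kcal/mol in free energy: a correction of -3.5 kcal/mol.

One molecule keeps its translation and nearly all its rotation: the entropy term alone comes to -1.0 kcal/mol.

55 reactions of the class are counted: their median correction is -3.2 kcal/mol, and four of five run from -3.7 kcal/mol to -2.8 kcal/mol; here it lies inside that range.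

Among these reactions a correction of -3.2 kcal/mol brought the electronic barrier to the one in free energy, within a margin of 0.5 kcal/mol, in at least four cases in five.

47.2 kcal/mol less 3.2 kcal/mol leaves 44.0 kcal/mol; computed: 43.7 kcal/mol; the gap, 0.3 kcal/mol, lies inside the margin.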